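What sits where in `C/[C:3]([CH3:9])=[C:7](\c1ccoc1)[CH:5]=[O:1]>>C[C:3](=[CH2:9])/[C:7](c1ccoc1)=[CH:5]\[OH:1]`: a formyl group and a furan ring on one alkene carbon, two methyl groups on the other. As drawn, from left to right, this step is a [1,5] sigmatropic shift of hydrogen from a methyl group, cis to the carbonyl group, to the oxygen of an enone or enal, giving a dienol. The reactant, `C[C:3]([CH3:9])=[C:7]([CH:5]=[O:1])c1ccoc1`, is an aldehyde whose C3-C7 double bond carries no hydrogen. C3 bears both methyl groups; one of them is C9, the other has no label. H9 is one of the three hydrogens on C9. C7 bears the furan ring, joined through a ring carbon that has no bond to the ring oxygen, and also the formyl carbon C5. C5 has a single hydrogen and a double bond to O1. The reacting atoms run as a chain from C9 through C3, C7 and C5 to O1. The H9-C9 bond breaks and the H9-O1 bond forms: H9 passes from C9 to O1. C9-C3 rises to a double bond, C3-C7 drops to a single bond, C7-C5 rises to a double bond, and C5-O1 drops to a single bond. The product, `[CH2:9]=[C:3](C)/[C:7](=[CH:5]\[OH:1])c1ccoc1`, has a methylene end at C9 and a hydroxyl group at C5. As its zero a barrier has the reactant at its lowest located minimum; a solvent model enters by single points alone, on the geometries optimised in the gas phase; one level serves throughout, B3LYP-D3(BJ)/def2-SVP, and the energies are electronic. In the gas phase this step's barrier is 26.0 kcal/mol; in a conductor-like polarizable continuum model of acetonitrile it is 26.7 kcal/mol; that makes a shift of +0.7 kcal/mol. Across the 169 steps counted in this class, the same change of medium shifts the barrier by +1.1 kcal/mol in the median, and by +0.7 kcal/mol to +1.5 kcal/mol in eight of ten; this step is one of the counted; it lies at the lower edge of that span. For a further step that belongs to this class, the barrier in the gas phase plus 1.1 kcal/mol serves as the estimate of the one in the conductor-like model of acetonitrile, the margin being 0.4 kcal/mol, the farthest that the span runs from its median; the margin takes up the spread of the shift: how near a continuum model comes to a real solvent is another matter. This step's barrier by the rule is 26.0 kcal/mol plus 1.1 kcal/mol, which is 27.1 kcal/mol; the calculation in the conductor-like model of acetonitrile gives 26.7 kcal/mol, a distance of 0.4 kcal/mol, inside the margin; without the 1.1 kcal/mol of the rule the gap is 0.7 kcal/mol.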